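Two five-membered carbon rings are compared here, `F[C:2]1=[CH:5][CH:4]=[CH:3][C@H:1]1[SiH3:8]` and `FC(F)(F)[C:2]1=[CH:5][CH:4]=[CH:3][C@H:1]1[SiH3:8]`. Each has a silyl group on the saturated ring carbon C1, and the neighbouring ring carbon C2 bears the group that varies: fluoro in one member, trifluoromethyl in the other. The silyl group moves from C1 to C2, as in `F[C:2]1=[CH:5][CH:4]=[CH:3][C@H:1]1[SiH3:8]>>F[C@:2]1([SiH3:8])[CH:5]=[CH:4][CH:3]=[CH:1]1`: Si8-C2 forms and Si8-C1 breaks. The varied group stands on an atom that gains a bond. Around the ring, C1-C3 and C5-C4 rise to double bonds, and C2-C5 and C4-C3 drop to single bonds.

The forecaster reasoned that a fluorine on an alkene carbon would donate its lone pairs into the double bond. Moving silicon onto that carbon would end this donation, and it would bring the lone pairs into repulsion with electron density gathering at C2. The trifluoromethyl group was expected to have no such donation to lose, and its inductive withdrawal should stabilise anionic character in the ring. The forecaster concluded that the trifluoromethyl member would have the lower barrier, and it guessed a size for the gap.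

Unless something else is named, an energy here is an electronic energy at ωB97M-V/def2-TZVP on geometries from B3LYP-D3(BJ)/def2-SVP in the gas phase, and a barrier is counted from the reactant at its lowest located minimum. The blind forecast that the trifluoromethyl member would have the lower barrier holds: the barrier in electronic energy above the reactant at its lowest located minimum at ωB97M-V/def2-TZVP//B3LYP-D3(BJ)/def2-SVP in the gas phase for the fluoro member, 18.2 kcal/mol, is higher than that for the trifluoromethyl member, 13.8 kcal/mol. As to the size of the gap, the blind forecast of 4.0 kcal/mol for the gap by which the trifluoromethyl member would lie below the other, both barriers taken in electronic energy above the reactant at its lowest located minimum at ωB97M-V/def2-TZVP//B3LYP-D3(BJ)/def2-SVP in the gas phase, came out 0.4 kcal/mol too small, which counts as a hit. With trifluoromethyl in place of fluoro on C2, the barrier in electronic energy above the reactant at its lowest located minimum at ωB97M-V/def2-TZVP//B3LYP-D3(BJ)/def2-SVP in the gas phase of the trifluoromethyl member lies 4.4 kcal/mol below that of the fluoro member.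

The varied group stands on C2, the atom that receives the silyl group. The bond to ask about next is Si8-C2, the one that forms at that carbon. In the optimised structures, Si8-C2 at the transition state of the trifluoromethyl member, 2.18 Å, is longer than that bond at the transition state of the fluoro member, 2.14 Å. Si8-C1 belongs to the neighbouring ring carbon, and here Si8-C1 at the transition state of the trifluoromethyl member, 2.16 Å, is shorter than that bond at the transition state of the fluoro member, 2.22 Å. Read within one member, Si8-C2 at the transition state of the fluoro member, 2.14 Å, is shorter than Si8-C1, 2.22 Å, and Si8-C2 at the transition state of the trifluoromethyl member, 2.18 Å, and Si8-C1, 2.16 Å, are about the same.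

Bond orders are Wiberg bond orders in the IAO basis, at B3LYP-D3(BJ)/def2-SVP. Counted that way, the mean share of their change in bond order that the two forming and breaking bonds have made at the transition state of the fluoro member, 56%, is larger than that at the transition state of the trifluoromethyl member, 50%. On how evenly the two bonds change, the synchronicity at the transition state of the fluoro member, 0.99, and that at the transition state of the trifluoromethyl member, 1.00, are about the same. For the position on the path, the transition state is central in both members.

Each product carries the silyl group and the varied group on the one ring carbon C2. For the step as a whole, the reaction energy in electronic energy between the separate, relaxed molecules of the two sides at ωB97M-V/def2-TZVP//B3LYP-D3(BJ)/def2-SVP in the gas phase for the trifluoromethyl member, 1.3 kcal/mol, is lower than that for the fluoro member, 8.4 kcal/mol. The two members can be set side by side once more, and the barrier in electronic energy above the reactant at its lowest located minimum at B3LYP-D3(BJ)/def2-SVP in the gas phase for the trifluoromethyl member, 15.5 kcal/mol, is lower than that for the fluoro member, 19.8 kcal/mol.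

Does the Si8-C1 distance at the transition state go along with the barrier here?

In this pair the lower barrier in electronic energy above the reactant at its lowest located minimum at ωB97M-V/def2-TZVP//B3LYP-D3(BJ)/def2-SVP in the gas phase goes with the shorter Si8-C1 distance at the transition state.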